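Read the two ketones as drawn, `C/[CH:9]=[C:7](/C)[C:5](=O)[CH2:3]C` and `C/[CH:9]=[C:7](/C)[C:5](=O)[CH2:3]N`. Both have the same skeleton. The carbonyl carbon C5 sits between a methylene carbon, C3, and an alkene carbon, C7. C7 carries a methyl group, and the other alkene carbon, C9, carries a methyl group too. The labelled reaction of the methyl member, `C/[CH:9]=[C:7](/C)[C:5](=O)[CH2:3]C>>C[CH:9]([C:7](C)=[C:5]=O)[CH2:3]C`, shows what has to happen: C3 leaves C5 and goes across to C9. The amino member, `C/[CH:9]=[C:7](/C)[C:5](=O)[CH2:3]N>>C[CH:9]([C:7](C)=[C:5]=O)[CH2:3]N`, changes the same bonds. C3-C9 forms and C3-C5 breaks. C5-C7 rises to a double bond and C7-C9 drops to a single bond. The products, `C[CH2:3][CH:9](C)[C:7](C)=[C:5]=O` and `C[C:7](=[C:5]=O)[CH:9](C)[CH2:3]N`, both have C5 double-bonded to its oxygen and to C7. At the transition state, the reacting atoms C3, C5, C7 and C9 form a ring of four atoms.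

One thing separates the two members: the group on C3, methyl in one and amino in the other. That group stands directly on the carbon that moves, the atom that breaks one bond and forms another. A chemist swapping one group for the other at that carbon has a few things to ask. How high is the barrier for each member? What does the transition state look like at the bond forming to C9, and at the bond breaking from C5?

Energies come in here. Unless something else is named, an energy here is an electronic energy at ωB97M-V/def2-TZVP on geometries from B3LYP-D3(BJ)/def2-SVP in the gas phase, and a barrier is counted from the minimum at the reactant end of the path. In the calculation, from the methyl member to the amino member the barrier in electronic energy above the minimum at the reactant end of the path at ωB97M-V/def2-TZVP//B3LYP-D3(BJ)/def2-SVP in the gas phase goes down by 1.8 kcal/mol, from 89.4 kcal/mol to 87.6 kcal/mol.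

Now to the transition states, starting at C3-C9, the bond that has to form. How long is it in each member? C3-C9 at the transition state of the methyl member, 2.24 Å, is shorter than that bond at the transition state of the amino member, 2.33 Å. Lengths are one measure and bond orders another. By bond order is meant the Wiberg bond order in the IAO basis, at B3LYP-D3(BJ)/def2-SVP. How far has this bond come in each member? The share of its change in bond order that C3-C9 has made at the transition state of the amino member, 31%, is smaller than that at the transition state of the methyl member, 37%.

Then C3-C5, the bond that has to break. C3-C5 at the transition state of the amino member, 2.09 Å, is longer than that bond at the transition state of the methyl member, 2.05 Å. On the bond order of the same bond, the share of its change in bond order that C3-C5 has made at the transition state of the methyl member, 54%, and that at the transition state of the amino member, 56%, are about the same.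

Now the two bonds inside each member. Within the methyl member, C3-C5 at the transition state of the methyl member, 2.05 Å, is shorter than C3-C9, 2.24 Å. Within the amino member, C3-C9 at the transition state of the amino member, 2.33 Å, is longer than C3-C5, 2.09 Å. Where does the saddle point stand between the two ends of the step? The transition state is central in both members.

That leaves the products. What does the step come to, from each ketone to its product? From the optimised structures, the reaction energy in electronic energy between the minima at the two ends of the path at ωB97M-V/def2-TZVP//B3LYP-D3(BJ)/def2-SVP in the gas phase for the methyl member, 4.8 kcal/mol, and that for the amino member, 4.3 kcal/mol, are about the same.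

One more look at the barrier, now at the level that made the geometries. The methyl member has a barrier for the methyl member of 86.5 kcal/mol in electronic energy above the minimum at the reactant end of the path at B3LYP-D3(BJ)/def2-SVP in the gas phase. The amino member has a barrier for the amino member of 82.2 kcal/mol in electronic energy above the minimum at the reactant end of the path at B3LYP-D3(BJ)/def2-SVP in the gas phase.

Does the C3-C9 distance at the transition state go along with the barrier here?

In this pair the lower barrier in electronic energy above the minimum at the reactant end of the path at ωB97M-V/def2-TZVP//B3LYP-D3(BJ)/def2-SVP in the gas phase goes with the longer C3-C9 distance at the transition state.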